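What could the forecaster see, and what not? It saw the drawn structures, the list of bonds that change, and the question. It saw no length, no bond order and no energy.

The reactant is `[H]/N=[C:8](\[C:1](C)=O)[CH2:9][C:5](N)=O`. In it the imine carbon C8 bears the acetyl carbon C1 and the methylene carbon C9, and C9 bears the amide carbon C5. The products are `N=[C:8]=[CH2:9]` and `C[C:1](=O)[C:5](N)=O`. Setting the two sides next to each other, C5-C1 forms, while C9-C5 breaks and C1-C8 breaks. The reacting atoms C1, C8, C9 and C5 form a ring of four atoms at the transition state.

How did the forecaster get from there to a barrier? The forecaster reasoned that a four-centre arrangement would be geometrically awkward and electronically poorly aligned, so it expected a costly climb. It thought that the oxygen on the amide carbon and the imine nitrogen could steady partial charges to some degree. The forecaster argued that the amino group would make the amide carbon a poorer target for the arriving acyl carbon, and that the cumulated product would itself be rich in energy. For the geometry, it expected the bond from the acetyl carbon to the imine carbon to be stretched beyond a normal single bond but not severed. The new bond to the amide carbon should in its view be of like length, somewhat the shorter of the two. The forecaster reasoned that the ring would force the migrating carbon to sit between its two partners. With three bonds changing and a product rich in energy, it expected a central transition state.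

The saddle point and the energies are the RGD1 data set's: electronic energies at B3LYP-D3/TZVP in the gas phase, each side as the set optimised it, each molecule on its own. The set assigned the saddle point to this reaction with a trained classifier and reports no path followed from it at a DFT level. Bond orders (Wiberg, IAO basis) and IAO charges are ours, at B3LYP-D3(BJ)/def2-SVP on the set's geometries.

What has to be known about the geometry? To begin, the separation of the two carbonyl carbons. The optimised saddle point has a C5-C1 distance of 1.90 Å at the transition state. The forecast of 2.05 Å for C5-C1 is 0.15 Å longer than the calculated value and counts as a hit. Next, the bond that the acetyl carbon gives up. The same structure shows a C1-C8 distance of 1.64 Å. On this bond, the forecast of 2.15 Å for C1-C8 is 0.51 Å longer than the calculated value. The guess that C5-C1 would be the shorter of the two bonds does not hold. One further edge of the ring remains. There the saddle point has a C9-C5 distance of 2.30 Å.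

Lengths alone do not say how much bonding is there. The bond orders do: the calculation finds a C5-C1 bond order of 0.49, a C9-C5 bond order of 0.20 and a C1-C8 bond order of 0.68. The edge that stays bonded on both sides shows a C9-C8 bond order of 1.16.

How far has each bond come, as a share of its own change? C5-C1 has made 55% of its change in bond order, and C9-C5 has made 79% of its change in bond order. C1-C8 has made 28% of its change in bond order. Two of the pairs can be set side by side: at the transition state, C9-C5 is further along than C1-C8, and at the transition state, C1-C8 is less advanced than C5-C1. On average the three forming and breaking bonds stand at 54% of their change in bond order at the transition state. As to where the saddle point lies between the two sides, the blind forecast that the transition state would be central holds: the saddle point is central.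

What do the energies say? For the two sides, the data set has a reaction energy that comes to 30.5 kcal/mol. For the way back there is a reverse barrier above the separate products that comes to 65.6 kcal/mol. The forward climb comes out as a barrier of 96.1 kcal/mol above the reactant. The blind forecast of 52.0 kcal/mol for the barrier lies 44.1 kcal/mol under the calculated value.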